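The forecaster thought of one question on seeing the structures: what would have to leave the ring? The step is drawn as `CO[C:3]1=[CH:4][C@H:7]2[O:8][C:5](=O)[C@@H:2]1[C:1](C)=[C:11]2Br>>CO[c:3]1[cH:4][cH:7][c:11](Br)[c:1](C)[cH:2]1.O=[C:5]=[O:8]`. The step drawn here, read from left to right, is a retro-Diels-Alder loss of carbon dioxide from the bicyclic adduct of a 2-pyrone and an alkyne.

Start with what can be read off the drawing. The six-membered carbocycle runs through C2, C3, C4, C7, C11 and C1, and it holds two drawn double bonds, C3-C4 and C1-C11. C3 bears the methoxy group, C1 the methyl group and C11 the bromine. C2 and C7 are the two ring atoms joined by the bridge, and that bridge consists of C5, with its carbonyl oxygen, bonded to O8. On the right of the arrow stand a benzene ring with the same three substituents and carbon dioxide. Two bonds break, C2-C5 and C7-O8, and both tie the bridge to the ring. The six ring carbons stay behind, while C5 and O8 leave in the small molecule.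

What has to be known next? Three things: how far each of these two bonds has stretched at the saddle point, where that saddle point lies along the path, and how high it stands.

The forecaster reasoned that forming a benzene ring and a very stable small molecule should make the step strongly exothermic. It concluded that the transition state should be early. Both bonds should then be stretched only in part at the saddle point. The forecaster expected the carbon-oxygen bond to be stretched further than the carbon-carbon bond. It argued that oxygen would be the better leaving partner, and that negative charge would sit comfortably on it as the bond stretched. The forecaster reasoned that the positive character left at C7 would be relayed into the ring. It reasoned that stabilisation of the new ring would already be at work at the saddle point, and that this would pull the barrier down.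

Each of these ideas can now be put to the calculation. How many stages does the path take? The path runs in one stage.

Take the carbon-carbon bond of the bridge. The path begins with C2-C5 at 1.55 Å at the reactant end of the path and reaches C2-C5 at 1.71 Å at the transition state. The forecast of 2.05 Å for C2-C5 is 0.34 Å longer than the calculated value.

The carbon-oxygen bond of the bridge comes next. On this side the path runs from C7-O8 at 1.47 Å at the reactant end of the path to C7-O8 at 1.96 Å at the transition state. The forecast of 2.25 Å for C7-O8 is 0.29 Å longer than the calculated value.

A distance alone leaves a question open, and a second measure is needed. By bond order is meant the Wiberg bond order in the IAO basis, by charge the IAO charge, at B3LYP-D3(BJ)/def2-SVP. With that measure in hand, what remains of each bond at the saddle point? The two breaking bonds carry a bond order of 0.70 for C2-C5 at the transition state and a bond order of 0.42 for C7-O8. Inside the bridge stands a bond order of 1.39 for O8-C5. And what has happened in the ring meanwhile? The ring bonds drawn double carry a bond order of 1.53 for C3-C4 and a bond order of 1.66 for C1-C11. Around C7 the ring shows a bond order of 1.22 for C4-C7 and a bond order of 1.14 for C7-C11. Around C2 the ring shows a bond order of 1.06 for C2-C3 and a bond order of 1.04 for C2-C1.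

How far along the path does all this put the saddle point? C2-C5 stands at 23% of its change in bond order, and C7-O8 stands at 52% of its change in bond order. The two breaking bonds have made 38% of their change in bond order on average. The blind forecast that the transition state would be early holds: the transition state is early. As for the sequence, along the path C2-C5 lags behind C7-O8.

Only the energies are still open, and they need a stated convention. The level is M06-2X/def2-TZVP//B3LYP-D3(BJ)/def2-SVP in the gas phase and the energies are given in electronic energy, unless something else is named; a barrier is counted from the reactant at its lowest located minimum. For the whole step, the calculation arrives at a reaction energy in electronic energy between the separate, relaxed molecules of the two sides at M06-2X/def2-TZVP//B3LYP-D3(BJ)/def2-SVP in the gas phase that comes to -43.0 kcal/mol. What remains is the climb to the saddle point, and one method alone would leave a sceptic asking for a second. The barrier in electronic energy above the reactant at its lowest located minimum in the gas phase, always with the saddle point and the minima on both sides as optimised at B3LYP-D3(BJ)/def2-SVP, comes to 13.8 kcal/mol at B3LYP-D3(BJ)/def2-SVP, 17.6 kcal/mol at PBE0-D3(BJ)/def2-SVP, 16.0 kcal/mol at PBE0-D3(BJ)/def2-TZVP, 17.2 kcal/mol at ωB97X-D/def2-TZVP and 19.1 kcal/mol at M06-2X/def2-TZVP. The blind forecast of 25.0 kcal/mol for the barrier in electronic energy above the reactant at its lowest located minimum at M06-2X/def2-TZVP//B3LYP-D3(BJ)/def2-SVP in the gas phase lies 5.9 kcal/mol over the calculated value.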